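In `CC(C)(C)[C@:7](C1CC1)([C:6](=[O:1])[O-:2])[N+:3](=[O:8])[O-:4]>>CC(C)(C)/[C:7](C1CC1)=[N+:3](\[O-:8])[O-:4].[C:6](=[O:1])=[O:2]` one bond is drawn as breaking, C6-C7, and none is drawn as forming. As drawn, from left to right, this step is a loss of carbon dioxide from a nitroacetate anion. Now read the two sides against each other. On the left, C7 carries a tert-butyl group, a three-membered ring, the carboxylate carbon C6 and the nitrogen N3. On the right, C6 has gone off with O1 and O2 as carbon dioxide, and C7 keeps its other three neighbours. What else does the drawing ask for? C7-N3 rises to a double bond. O2-C6 rises to a double bond. N3-O8 drops to a single bond. And the formal charges? The left side has them on O2, N3 and O4, the right side on O8, N3 and O4.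

So what do you quote as the barrier of this step? There is one saddle point, but how many numbers belong to it? How far apart do they lie, and which kind of energy goes with which? Let us begin by fixing the ground: Energies are given in electronic energy at ωB97M-V/def2-TZVP//B3LYP-D3(BJ)/ma-def2-SVP (with p functions on hydrogen) in a conductor-like polarizable continuum model of water and a barrier is counted from the reactant at its lowest located minimum, unless something else is named; the geometries were optimised in that medium too.

Start with the bare electronic energy. For breaking C6-C7, the calculation finds a 22.7 kcal/mol barrier in electronic energy above the reactant at its lowest located minimum at ωB97M-V/def2-TZVP//B3LYP-D3(BJ)/ma-def2-SVP (with p functions on hydrogen) in a conductor-like polarizable continuum model of water.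

What happens once you include the zero-point energy? Going from electronic energy to electronic energy with zero-point energy at B3LYP-D3(BJ)/ma-def2-SVP (with p functions on hydrogen) in a conductor-like polarizable continuum model of water lowers the barrier, counted from the reactant at its lowest located minimum, by 1.7 kcal/mol. The step now has a 21.0 kcal/mol barrier in electronic energy with zero-point energy above the reactant at its lowest located minimum at ωB97M-V/def2-TZVP//B3LYP-D3(BJ)/ma-def2-SVP (with p functions on hydrogen) in a conductor-like polarizable continuum model of water.

Your next stop is the enthalpy. Going from electronic energy to enthalpy at B3LYP-D3(BJ)/ma-def2-SVP (with p functions on hydrogen) in a conductor-like polarizable continuum model of water lowers the barrier, counted from the reactant at its lowest located minimum, by 1.5 kcal/mol. Placed on the same scale, the step has a 21.2 kcal/mol barrier in enthalpy above the reactant at its lowest located minimum at ωB97M-V/def2-TZVP//B3LYP-D3(BJ)/ma-def2-SVP (with p functions on hydrogen) in a conductor-like polarizable continuum model of water.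

And the free energy? Going from electronic energy to free energy (harmonic, 1 atm) at B3LYP-D3(BJ)/ma-def2-SVP (with p functions on hydrogen) in a conductor-like polarizable continuum model of water lowers the barrier, counted from the reactant at its lowest located minimum, by 2.5 kcal/mol. The saddle point carries a 20.2 kcal/mol barrier in free energy (harmonic, 1 atm) above the reactant at its lowest located minimum at ωB97M-V/def2-TZVP//B3LYP-D3(BJ)/ma-def2-SVP (with p functions on hydrogen) in a conductor-like polarizable continuum model of water.

Now change the treatment of the low modes. Going from electronic energy to free energy (low modes after Grimme, 1 atm) at B3LYP-D3(BJ)/ma-def2-SVP (with p functions on hydrogen) in a conductor-like polarizable continuum model of water lowers the barrier, counted from the reactant at its lowest located minimum, by 2.2 kcal/mol. You can write this as a 20.5 kcal/mol barrier in free energy (low modes after Grimme, 1 atm) above the reactant at its lowest located minimum at ωB97M-V/def2-TZVP//B3LYP-D3(BJ)/ma-def2-SVP (with p functions on hydrogen) in a conductor-like polarizable continuum model of water.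

One switch remains, the standard state. A standard state is the reference pressure or concentration to which the free energy of each species is referred. With harmonic modes, the step has a 20.2 kcal/mol barrier in free energy (harmonic, 1 M) above the reactant at its lowest located minimum at ωB97M-V/def2-TZVP//B3LYP-D3(BJ)/ma-def2-SVP (with p functions on hydrogen) in a conductor-like polarizable continuum model of water. With the low modes treated as before, it has a 20.5 kcal/mol barrier in free energy (low modes after Grimme, 1 M) above the reactant at its lowest located minimum at ωB97M-V/def2-TZVP//B3LYP-D3(BJ)/ma-def2-SVP (with p functions on hydrogen) in a conductor-like polarizable continuum model of water.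

And where does the step lead? It leads to `CC(C)(C)C(C1CC1)=[N+]([O-])[O-]` and `O=C=O`. The path has a reaction energy that comes to 7.7 kcal/mol in electronic energy between the minima at the two ends of the path at B3LYP-D3(BJ)/ma-def2-SVP (with p functions on hydrogen) in a conductor-like polarizable continuum model of water. It also has a reaction energy that comes to 10.0 kcal/mol in electronic energy between the minima at the two ends of the path at ωB97M-V/def2-TZVP//B3LYP-D3(BJ)/ma-def2-SVP (with p functions on hydrogen) in a conductor-like polarizable continuum model of water.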